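Groups on the reacting atoms, read off the drawing: `CC(=O)[N-:7]/[N+:3](C)=[N:5]/C.C[C:4]#[C:6]c1ncco1>>CC(=O)[N:7]1[N:3](C)[N:5](C)[C:4](C)=[C:6]1c1ncco1`. On the left stands a chain of three nitrogens, N7, N3 and N5. N7 carries an acetyl group and the formal negative charge. N3, the middle nitrogen, carries a methyl group and the formal positive charge, and a double bond joins it to N5. N5 carries a methyl group of its own. The partner `C[C:4]#[C:6]c1ncco1` is an alkyne. Its end C4 bears a methyl group, and its other end C6 bears a five-membered ring holding one oxygen and one nitrogen, attached through the ring carbon that lies between those two atoms. The labels pair N5 with C4 and N7 with C6, so the methyl-bearing N5 meets the methyl-bearing C4, and the acetyl-bearing N7 meets the ring-bearing C6. In the product `CC(=O)[N:7]1[C:6](c2ncco2)=[C:4](C)[N:5](C)[N:3]1C` the two new bonds, N5-C4 and N7-C6, close a five-membered ring of three nitrogens in a row and two carbons. C4 and C6 stay joined by a double bond in that ring. Every group stays on the atom it started on. The formal charges are gone as drawn: N7, N3 and N5 each have three single bonds. At the saddle point the reacting atoms form a ring of five atoms.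

No structure was relaxed in a solvent: each number there rests on single points at the gas-phase geometries and is set against the gas phase; energies are electronic, at B3LYP-D3(BJ)/def2-SVP, the barrier counted from the complex of the two partners; 0.5 kcal/mol or less counts as about the same. The calculation gives a barrier of 19.4 kcal/mol in the gas phase for this step. That saddle point is one structure, its ring running N5, N3, N7, C6, C4. In the conductor-like model acetonitrile lowers the barrier by 1.4 kcal/mol and toluene lowers it by 0.8 kcal/mol. In SMD acetonitrile lowers the barrier by 1.4 kcal/mol and toluene lowers it by 0.4 kcal/mol: the second counts as about the same as in the gas phase. The conductor-like model and SMD lie within 0.5 kcal/mol of each other in the barrier, for each solvent. N7 keeps its acetyl group and C6 keeps its ring across the step. The charges are IAO charges. The labelled atoms are the nitrogens N7, N3 and N5 of the chain and the alkyne carbons C4 and C6: N5-C4 and N7-C6 form, N5-N3 drops to a single bond, C4-C6 drops to a double bond, and N3-N7 is drawn single on both sides. Signs aside, the labelled atoms bear 0.29 e less charge at the transition state than at the reactant end of the path. Of every 100 steps computed alike whose labelled atoms bear over 0.10 e less charge, signs aside, at the transition state, acetonitrile in the conductor-like model lowers the barrier in 31, leaves it about the same in 35 and raises it in 34: this step is one of the 31 with the lower barrier; in SMD acetonitrile lowers this step's barrier.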